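`N#C[c:8]1[cH:3][cH:5]o[cH:7]1.C[C:6]([N+](=O)[O-])=[CH2:1]`

Question: what does replacing the cyano group on C8 of the furan by a bromine atom do to the barrier and to the transition state of the cycloaddition with the nitroalkene?

The cyano member is `N#C[c:8]1[cH:3][cH:5]o[cH:7]1.C[C:6]([N+](=O)[O-])=[CH2:1]>>C[C@:6]1([N+](=O)[O-])[C@H:7]2O[C@H:5]([CH:3]=[C:8]2C#N)[CH2:1]1`, and the bromo member starts from `Br[c:8]1[cH:3][cH:5]o[cH:7]1` and the same alkene `[CH2:1]=[C:6](C)[N+](=O)[O-]`. In each, C5-C1 forms and C7-C6 forms, and the ring oxygen of the furan ends as a bridge. The varied group sits on C8. C8 takes no new bond itself and is the ring neighbour of C7. C7 bonds to C6, the alkene carbon that carries the methyl and the nitro group, while C1 is the methylene end.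

The forecaster reasoned that the furan gives electron density to the nitroalkene, so that a group pulling density out of the ring should push the barrier up. It thought the cyano group would pull strongly, both through the bonds and by conjugation. Bromine was expected to pull only weakly and to hand some density back from its lone pairs. The forecaster expected the bromo member to have the lower barrier, with a gap that would be clear but not enormous.

For the energies, unless something else is named, an energy here is an electronic energy at ωB97M-V/def2-TZVP on geometries from B3LYP-D3(BJ)/def2-SVP in the gas phase, and a barrier is counted from the separated molecules. On the order of the two members, the blind forecast that the bromo member would have the lower barrier holds: the barrier in electronic energy above the separated molecules at ωB97M-V/def2-TZVP//B3LYP-D3(BJ)/def2-SVP in the gas phase for the bromo member, 19.0 kcal/mol, is lower than that for the cyano member, 20.8 kcal/mol. The blind forecast of 2.0 kcal/mol for the gap by which the bromo member would lie below the other, both barriers taken in electronic energy above the separated molecules at ωB97M-V/def2-TZVP//B3LYP-D3(BJ)/def2-SVP in the gas phase, came out 0.2 kcal/mol too large, which counts as a hit. Stated as a difference, the barrier in electronic energy above the separated molecules at ωB97M-V/def2-TZVP//B3LYP-D3(BJ)/def2-SVP in the gas phase of the cyano member lies 1.8 kcal/mol above that of the bromo member.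

Now the transition states, each an exo ring of six reacting atoms; bond orders are Wiberg bond orders in the IAO basis, at B3LYP-D3(BJ)/def2-SVP. The bond next to the varied group is C7-C6: C7-C6 has made 36% of its change in bond order at the transition state of the cyano member, and C7-C6 has made 31% of its change in bond order at the transition state of the bromo member. Within the bromo member, at the transition state of the bromo member, C5-C1 is further along than C7-C6. On the evenness of the bond changes, the synchronicity at the transition state of the bromo member, 0.73, is smaller than that at the transition state of the cyano member, 0.81. Elsewhere, the two members are about the same in the mean share of their change in bond order that the two forming bonds have made and the share of its change in bond order that C5-C1 has made, all at the transition state, and the transition state is central in both members. At the end of the step, the reaction energy in electronic energy between the separate, relaxed molecules of the two sides at ωB97M-V/def2-TZVP//B3LYP-D3(BJ)/def2-SVP in the gas phase for the bromo member, -17.3 kcal/mol, is lower than that for the cyano member, -14.7 kcal/mol. At the level of the geometries, the barrier in electronic energy above the separated molecules at B3LYP-D3(BJ)/def2-SVP in the gas phase for the bromo member, 14.5 kcal/mol, is lower than that for the cyano member, 16.8 kcal/mol.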